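The forecaster could see the structures and the bonds that change. It could see no number of the calculation. I begin from the same drawing: `n1[c:9](OC)[cH:3][cH:7]nc1NC(=O)NS(c1cc(ccc1Cl)NC(C=C)=O)(=O)=O.F[C:2](F)F>>CO[C:9]1N=C(N=[CH:7][C@@H:3]1[C:2](F)(F)F)NC(=O)NS(=O)(c1cc(NC(C=C)=O)ccc1Cl)=O`. The change drawn is an addition of a small carbon radical to a ring carbon of a six-membered aromatic ring.

I read the structures myself. The ring has six atoms, two of them nitrogen. C9 bears the methoxy group. C3 is bonded to both C9 and C7. C7 is bonded to a ring nitrogen. One new bond forms, C3-C2. In the product C3 has four neighbours: C2, C7, C9 and a hydrogen. C3-C9 and C7-C3 drop to single bonds. The radical centre of the product is drawn on C9.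

Now I retell the forecaster's thinking. The forecaster pictured a highly reactive and strongly electrophilic radical. The forecaster reasoned that its new bond to carbon would be strong. The addition should be clearly exothermic despite the cost to the aromatic ring. That should point to an early transition state. The forecaster judged C3 the most electron-rich carbon of the ring. It reasoned that C3 had no ring nitrogen beside it. It expected the methoxy oxygen to donate density to C3. The methoxy group was thought to stabilise the developing radical as well. The ring nitrogens should lower the nucleophilicity somewhat. The forecaster assumed that dispersion attraction with the large substrate would help the transition state. The forecaster reasoned that an early transition state would leave the forming C3-C2 bond far from its final length.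

Now I turn to the calculation, and first to its terms: the scale is gas-phase electronic energy, from the separate molecules. Behind both geometries and energies stands OrbMol v2, a neural network potential.

I take the height of the step now. The addition faces a 3.5 kcal/mol barrier. The blind forecast of 3.0 kcal/mol for the barrier was 0.5 kcal/mol too low. For the step as drawn I take a reaction energy of -23.0 kcal/mol between the separate, relaxed molecules of the two sides. The barrier rests on a single starting conformer.

I go to the ring bonds at C3, one picture at a time. In the ring I find a C3-C9 length of 1.40 Å at the reactant end of the path and a C7-C3 distance of 1.37 Å in the path's first minimum. Then come a C3-C9 distance of 1.43 Å in the transition state and a C7-C3 distance of 1.40 Å at the transition state. Then come a C3-C9 distance of 1.50 Å at the path's end and a C7-C3 distance of 1.50 Å at the path's product end.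

Now the new bond. I read a C3-C2 distance of 1.53 Å at the product end. That leaves one number: a C3-C2 distance of 2.19 Å at the saddle. The forecast of 2.32 Å for C3-C2 proved 0.13 Å too long. The potential was trained to match ωB97M-V with def2-TZVPD. A correction fitted to DFT on like steps raised the energy of the separated reactants by four tenths of a kcal/mol.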